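As drawn, `CCOc1cccc[n:8]1` has an ethoxy group on the ring carbon right next to the ring nitrogen N8, and N8 itself holds no group of its own. The ring of `CCOc1ccccn1` has six atoms. In `C=CC[CH2:3][Cl:1]` the chlorine Cl1 sits on C3, a methylene end, and the chain running away from C3 finishes in a terminal alkene. Both partners are neutral as drawn. The reaction is `CCOc1cccc[n:8]1.C=CC[CH2:3][Cl:1]>>C=CC[CH2:3][n+:8]1ccccc1OCC.[Cl-:1]`. On the right, N8 carries a positive charge, the ethoxy group stays on the neighbouring ring carbon, and the chlorine stands alone as chloride. One bond forms and one breaks: N8-C3 forms, C3-Cl1 breaks. As drawn, from left to right, this step is a Menshutkin-type alkylation of an azine at nitrogen by an alkyl halide.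

From these structures one would expect C3 to be open to attack by N8 from the side opposite Cl1, with a primary unbranched chain in the way of nothing. The forecaster reasoned that the two bond changes would be coupled in such a displacement, with neither clearly in front. The path should run as one smooth stage through a single transition state, with no intermediate along it. Charge separation should grow on the way to an ion pair, so the forecaster expected a late transition state, sitting past the midpoint. The forecaster thought the ethoxy group beside N8 would draw down the nitrogen's lone pair somewhat, and it reasoned its way from that nitrogen and a primary alkyl chloride to a figure for the barrier.

Now to the calculation. Energies are given in electronic energy at B3LYP-D3(BJ)/ma-def2-SVP (with p functions on hydrogen) in a conductor-like polarizable continuum model of acetonitrile, unless something else is named, and a barrier is counted from the complex of the two partners; the geometries were optimised in that medium too. By bond order is meant the Wiberg bond order in the IAO basis, by charge the IAO charge.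

Start with N8, C3 and Cl1. 1% into the stretch of the path in which the bonds change, the electronic energy at B3LYP-D3(BJ)/ma-def2-SVP (with p functions on hydrogen) in a conductor-like polarizable continuum model of acetonitrile stands at 9.1 kcal/mol above the complex of the two partners; N8-C3 is 2.63 Å long (bond order 0.04), C3-Cl1 is 1.92 Å long (0.88).

Where does the transition state lie? The transition state comes at 41% of the stretch of the path in which the bonds change. The blind forecast that the transition state would be late does not hold: judged by how far the bond changes have come, the transition state is early.

How high is the climb? The calculation gives a barrier in electronic energy above the complex of the two partners at ωB97M-V/def2-TZVP//B3LYP-D3(BJ)/ma-def2-SVP (with p functions on hydrogen) in a conductor-like polarizable continuum model of acetonitrile that comes to 24.4 kcal/mol. Beside it stands a barrier in electronic energy above the complex of the two partners at B3LYP-D3(BJ)/ma-def2-SVP (with p functions on hydrogen) in a conductor-like polarizable continuum model of acetonitrile that comes to 17.9 kcal/mol. The blind forecast of 26.0 kcal/mol for the barrier in electronic energy above the complex of the two partners at B3LYP-D3(BJ)/ma-def2-SVP (with p functions on hydrogen) in a conductor-like polarizable continuum model of acetonitrile lies 8.1 kcal/mol over the calculated value.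

Do N8-C3 and C3-Cl1 change together or one after the other? C3-Cl1 reaches half of its change at 41% of the stretch of the path in which the bonds change, and N8-C3 reaches half of its change at 58% of that stretch. The blind forecast that the two bonds would change together along the path does not hold: along the path N8-C3 lags behind C3-Cl1. As for the shape of the whole path, the forecast that the path would run in one stage holds: along the path the bonds change in one stage.

Turn now to C3 and its two neighbours, N8 and Cl1. 77% into the stretch of the path in which the bonds change, the electronic energy at B3LYP-D3(BJ)/ma-def2-SVP (with p functions on hydrogen) in a conductor-like polarizable continuum model of acetonitrile stands at 6.5 kcal/mol above the complex of the two partners; N8-C3 is 1.87 Å long (bond order 0.67), C3-Cl1 is 2.71 Å long (0.10).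

At 77% of that stretch the path is not yet at its end: the energy there lies 26.4 kcal/mol above the minimum at the product end of the path. The whole step comes out with a reaction energy in electronic energy between the minima at the two ends of the path at B3LYP-D3(BJ)/ma-def2-SVP (with p functions on hydrogen) in a conductor-like polarizable continuum model of acetonitrile that comes to -19.9 kcal/mol. With the geometries unchanged, a better level, ωB97M-V/def2-TZVP, gives this step a reaction energy of -12.2 kcal/mol.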